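`C/C(OC(C)C)=[C:7]1/[CH2:8][C:1](=O)[O:9]1`

Start with the bonds C8-C1 and O9-C7 in the reaction as drawn: `C/C(OC(C)C)=[C:7]1/[CH2:8][C:1](=O)[O:9]1>>CC(OC(C)C)=[C:7]=[CH2:8].O=[C:1]=[O:9]`. The step drawn here, read from left to right, is a loss of carbon dioxide from a 4-alkylidene beta-lactone to an allene. What do you have on the left? You have one molecule, `C/C(OC(C)C)=[C:7]1/[CH2:8][C:1](=O)[O:9]1`, with a four-membered ring of C1, C8, C7 and O9. What sits on those ring atoms? C1 is the carbonyl carbon: it bears an oxygen outside the ring by a double bond and is joined to the ring oxygen O9 by a single bond. C8 is a methylene carbon between C1 and C7. C7 is joined to O9 and carries a double bond out of the ring, to a carbon that bears a methyl group and an isopropoxy group. Both C8-C1 and O9-C7 break in this step, and the ring opens into two molecules. What is new on the right? C8-C7 rises to a double bond, and C7 now stands between two double bonds in the allene `[CH2:8]=[C:7]=C(C)OC(C)C`, with C8 as its methylene end. C1-O9 rises to a double bond, and C1 now bears two doubly bonded oxygens in `O=C=O`. Electronic energies in the gas phase, barriers from the reactant at its lowest located minimum; both levels on geometries from B3LYP-D3(BJ)/def2-SVP. This step's barrier reads 46.7 kcal/mol at B3LYP/def2-SVP and 46.2 kcal/mol at B3LYP-D3(BJ)/def2-SVP, a move by -0.5 kcal/mol. The moves of 62 steps computed alike in its class have the median -0.8 kcal/mol; eight of ten are found in the span from -1.4 kcal/mol to -0.4 kcal/mol: this step lies inside that span. For a next step computed alike, put the B3LYP-D3(BJ)/def2-SVP barrier at the B3LYP/def2-SVP barrier plus the class's median, allowance 0.6 kcal/mol: it held in eight of ten or more of these steps. If nothing is added, this step's barrier at B3LYP/def2-SVP is 0.5 kcal/mol off the one at B3LYP-D3(BJ)/def2-SVP; the median puts the sum at 45.9 kcal/mol, a distance of 0.3 kcal/mol: within the allowance. The 62 steps counted include this step.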